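In `c1ccc([C:7]#[N+:4][CH2-:1])cc1.Fc1ccc([C:8]#[CH:5])cc1>>Fc1ccc([C:8]2=[CH:5][C:7](c3ccccc3)=[N:4][CH2:1]2)cc1`, two bonds have to be made, C7-C5 and C1-C8, and none has to be broken. The step drawn here, read from left to right, is a 1,3-dipolar cycloaddition of a nitrile ylide to an alkyne. The nitrile ylide `[CH2-:1][N+:4]#[C:7]c1ccccc1` carries its reacting unit as a run of three atoms, C1, N4 and C7. C1 is a methylene carbon with a formal negative charge, N4 bears a formal positive charge, and a triple bond joins N4 to C7, which bears a phenyl group. The alkyne `[CH:5]#[C:8]c1ccc(F)cc1` is terminal: C5 bears one hydrogen, and C8 bears a benzene ring with a fluorine atom para to the triple bond. Each new bond joins an end of the ylide to an end of the alkyne: the phenyl-bearing carbon pairs with the hydrogen-bearing alkyne carbon, and the methylene carbon with the carbon that bears the fluorinated ring. The product `Fc1ccc([C:8]2=[CH:5][C:7](c3ccccc3)=[N:4][CH2:1]2)cc1` holds a new five-membered ring of four carbons and one nitrogen, and it carries no formal charge. In that ring C5-C8, a triple bond in the alkyne, is a double bond, with C5 bearing its hydrogen and C8 the fluorinated ring. The carbon-nitrogen triple bond of the ylide is a double bond in the ring, from N4 to C7, and C1 is a methylene group bonded to N4 and C8. Electronic energies in the gas phase, barriers from the separated molecules; both levels on geometries from B3LYP-D3(BJ)/def2-SVP. The barrier of this step: 11.2 kcal/mol at B3LYP/def2-SVP; 4.9 kcal/mol at B3LYP-D3(BJ)/def2-SVP; the move, -6.3 kcal/mol. Its class, 143 steps computed alike, has a median of -6.3 kcal/mol for that change, with eight of ten from -9.1 kcal/mol to -5.2 kcal/mol: this step lies inside that span. The barrier at B3LYP-D3(BJ)/def2-SVP of a next step computed alike is estimated by its barrier at B3LYP/def2-SVP with the class's median added, give or take 2.8 kcal/mol: in the class itself that held for eight of ten or more of the steps. Left as it stands, this step's 11.2 kcal/mol at B3LYP/def2-SVP lies 6.3 kcal/mol from its barrier at B3LYP-D3(BJ)/def2-SVP; adding the median gives 4.9 kcal/mol and leaves 0.0 kcal/mol: within the allowance. This step is not among the 143 steps counted.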